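`C[C:9](=N)[CH3:6].CC(O)[NH2:8]`

The bonds at stake are H8-C6, N8-C9, N8-H8 and C6-C9, with their non-hydrogen atoms labelled in `C[C:9](=N)[CH3:6].CC(O)[NH2:8]>>[H]/N=[C:9](\C)[NH:8]C(C)O.[CH4:6]`. The steps of one class all share one pattern of changing bonds between the same elements; in this step a carbon-hydrogen bond forms, a carbon-nitrogen bond forms, a carbon-carbon bond breaks and a hydrogen-nitrogen bond breaks; the members are steps that start from two molecules, taken from a public data set and computed anew. Membership goes by the changing bonds and by which of them share an atom, not by what else the molecules bear; the largest member has 10 non-hydrogen atoms. The imine `C[C:9]([CH3:6])=N` is that of acetone: its carbon C9 carries the methyl group C6, another methyl group without a label, and a double bond to a nitrogen that bears one hydrogen. The hemiaminal `CC([NH2:8])O` has the amino nitrogen N8, which bears H8, another hydrogen, and a carbon that carries a hydroxyl group, a methyl group and one hydrogen. At C9, C6-C9 breaks and N8-C9 forms. At N8, N8-H8 breaks, and H8-C6 forms at the methyl carbon. At the saddle point the reacting atoms form a ring of four atoms, in the order N8, H8, C6, C9. The product `[H]/N=[C:9](\C)[NH:8]C(C)O` is an amidine with N8-C9 as its new bond: C9 now bears N8, the methyl group without a label and the double bond to nitrogen, and N8 bears one hydrogen. In the other product, the methane `[CH4:6]`, C6 bears the former H8 as its fourth hydrogen. B3LYP-D3(BJ)/def2-SVP for energies, geometries and harmonic frequencies alike, ideal gases at 298.15 K and 1 atm each; in this class two molecules meet at the saddle point, and barriers count from the separated molecules. The Gibbs free energy of activation is the electronic barrier plus the changes in zero-point energy and thermal enthalpy, plus the entropy term, which is minus the temperature times the change in entropy. The electronic barrier of this step, 64.9 kcal/mol, becomes 75.8 kcal/mol in free energy: the correction amounts to +10.9 kcal/mol. Taken alone the entropy term amounts to +13.5 kcal/mol; joining two freely moving molecules into one unit at the saddle point trades translation and rotation for vibration. In the 88 steps counted for this class the median correction is +9.7 kcal/mol, four in five from +8.3 kcal/mol to +11.2 kcal/mol; this step's correction lies inside that range. A margin of 1.5 kcal/mol around the electronic barrier plus 9.7 kcal/mol took in at least four in five of these steps: keep it for a further step. For this step the sum is 74.6 kcal/mol, the computed barrier 75.8 kcal/mol: a gap of 1.2 kcal/mol, inside the margin. On the same geometries the more reliable ωB97M-V/def2-TZVP gives this step an electronic barrier of 74.7 kcal/mol.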